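Start with what sits on the reacting atoms in `O=C1CC[N+:5](=[CH2:7])[N-:8]1.Fc1cccc([C:2]#[CH:9])c1>>O=C1CC[N:5]2[CH2:7][CH:9]=[C:2](c3cccc(F)c3)[N:8]12`. The ring molecule holds two neighbouring nitrogens, N5 with the positive charge and N8 with the negative charge. C7 is a plain methylene end, double-bonded to N5. N8 is bonded directly to the ring carbonyl carbon. On the alkyne, C9 carries a single hydrogen, and C2 carries the fluorophenyl ring, with the fluorine meta to the alkyne. As drawn, from left to right, this step is a 1,3-dipolar cycloaddition of an azomethine imine to an alkyne.

Two bonds form, C7-C9 and N8-C2. C7-N5 drops to a single bond, and the triple bond C9-C2 ends up as a double bond in the product. A new five-membered ring closes onto the old one, and the two rings share N5 and N8.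

A barrier in a paper always comes with a level attached, so that is what I want to look at here. The saddle point and the minima on both sides were optimised at B3LYP-D3(BJ)/def2-SVP, and every other level is a single point on those structures. How high is the barrier at the level of the geometry? What do the other levels give? How far does each stand from the first number?

For what comes next, unless the sentence names something else, read every energy as electronic energy at B3LYP-D3(BJ)/def2-SVP in the gas phase and every barrier as measured from the separated molecules. For the step as drawn, the calculation finds a barrier that comes to 3.2 kcal/mol above the separated molecules, in electronic energy at B3LYP-D3(BJ)/def2-SVP in the gas phase. Taking the other levels in turn, the first single point yields a barrier that comes to 12.5 kcal/mol above the separated molecules, in electronic energy at B3LYP/def2-SVP//B3LYP-D3(BJ)/def2-SVP in the gas phase. A change of basis set brings a barrier that comes to 7.3 kcal/mol above the separated molecules, in electronic energy at B3LYP-D3(BJ)/def2-TZVP//B3LYP-D3(BJ)/def2-SVP in the gas phase. Moving to another functional and basis set, there is a barrier that comes to 7.9 kcal/mol above the separated molecules, in electronic energy at M06-2X/6-311+G(d,p)//B3LYP-D3(BJ)/def2-SVP in the gas phase. The fifth level comes out with a barrier that comes to 6.4 kcal/mol above the separated molecules, in electronic energy at ωB97X-D/def2-SVP//B3LYP-D3(BJ)/def2-SVP in the gas phase.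

Now the product side. The level of the geometry has a reaction energy of -60.0 kcal/mol between the separate, relaxed molecules of the two sides, in electronic energy at B3LYP-D3(BJ)/def2-SVP in the gas phase. Beside it stands a reaction energy of -51.9 kcal/mol between the separate, relaxed molecules of the two sides, in electronic energy at B3LYP/def2-SVP//B3LYP-D3(BJ)/def2-SVP in the gas phase. The change of basis set brings a reaction energy of -50.3 kcal/mol between the separate, relaxed molecules of the two sides, in electronic energy at B3LYP-D3(BJ)/def2-TZVP//B3LYP-D3(BJ)/def2-SVP in the gas phase. Then comes a reaction energy of -56.3 kcal/mol between the separate, relaxed molecules of the two sides, in electronic energy at M06-2X/6-311+G(d,p)//B3LYP-D3(BJ)/def2-SVP in the gas phase. The fifth of the set is a reaction energy of -66.8 kcal/mol between the separate, relaxed molecules of the two sides, in electronic energy at ωB97X-D/def2-SVP//B3LYP-D3(BJ)/def2-SVP in the gas phase.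

Back to the barrier, and to the distance of each level from the one that supplied the structures. For the dispersion term, at B3LYP-D3(BJ)/def2-SVP, in electronic energy, the D3(BJ) dispersion term lowers the barrier, counted from the separated molecules, by 9.3 kcal/mol. Turning to the basis set, going from B3LYP-D3(BJ)/def2-SVP to B3LYP-D3(BJ)/def2-TZVP//B3LYP-D3(BJ)/def2-SVP, in electronic energy in the gas phase, raises the barrier, counted from the separated molecules, by 4.1 kcal/mol. Next, going from B3LYP-D3(BJ)/def2-SVP to M06-2X/6-311+G(d,p)//B3LYP-D3(BJ)/def2-SVP, in electronic energy in the gas phase, raises the barrier, counted from the separated molecules, by 4.7 kcal/mol. Finally, going from B3LYP-D3(BJ)/def2-SVP to ωB97X-D/def2-SVP//B3LYP-D3(BJ)/def2-SVP, in electronic energy in the gas phase, raises the barrier, counted from the separated molecules, by 3.2 kcal/mol.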